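The bonds to be made and broken are those of `CO[C@H:5]1[CH2:4][CH:2]=[N:1]1>>CO/[CH:5]=[N:1]\[CH:2]=[CH2:4]`. As drawn, from left to right, this step is a four-electron ring opening of a 1-azetine. C4-C5 has to break, and nothing has to be made in the sense of a new connection: every other pair of atoms joined in the product is already joined in the reactant. Three ring bonds stay in place and change their order: C4-C2 rises to a double bond, N1-C5 rises to a double bond, and C2-N1 drops to a single bond. Going round the four-membered ring of the reactant, `CO[C@H:5]1[CH2:4][CH:2]=[N:1]1`, the atoms run N1, C2, C4, C5 and back to N1. N1 carries nothing beyond its two ring bonds, the double bond to C2 and the single bond to C5. C2 bears one hydrogen. C4 is a methylene group lying between C2 and C5. C5 is the substituted atom: it bears one hydrogen and a methoxy group, and with C4 and N1 as its other two neighbours it is the stereocentre of the molecule, drawn with a defined configuration. The methoxy oxygen and N1 are both attached to C5. The product, `[CH2:4]=[CH:2]/[N:1]=[CH:5]\OC`, is an open chain with no ring and no stereocentre: new in it are the N1-C5 double bond and the C2-C4 double bond, linked through the single bond C2-N1. C4 is a terminal methylene end, and C5 bears its hydrogen and methoxy group at the double bond to N1, with the methoxy group and C2 drawn on the same side of that double bond. Every carbon keeps the hydrogens it has in the reactant. Gas phase, electronic energies, barriers from the reactant at its lowest located minimum; the geometries come from B3LYP-D3(BJ)/def2-SVP. The barrier of this step: 35.7 kcal/mol at B3LYP/def2-SVP; 34.6 kcal/mol at B3LYP-D3(BJ)/def2-SVP; the move, -1.1 kcal/mol. That move has a median of -0.3 kcal/mol in its class (328 steps computed alike) and runs from -1.3 kcal/mol to +0.3 kcal/mol in eight of ten: this step lies inside that span. The class's median move, -0.3 kcal/mol, is small: what counts on a next step of this class computed alike is the allowance: the barrier at B3LYP/def2-SVP with the median added came within 1.0 kcal/mol of the barrier at B3LYP-D3(BJ)/def2-SVP in eight of ten or more of these steps. For this step too the sum came within the allowance: 35.4 kcal/mol, 0.8 kcal/mol from its barrier at B3LYP-D3(BJ)/def2-SVP.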